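`[BH3-:1][NH3+:7].FC(F)(F)/[N:3]=[CH:8]/c1ccccc1`

The bonds to be made and broken run between the named atoms B1, H1, N3, H7, N7 and C8 of the reaction `[BH3-:1][NH3+:7].FC(F)(F)/[N:3]=[CH:8]/c1ccccc1>>[BH2:1][NH2:7].FC(F)(F)[NH:3][CH2:8]c1ccccc1`. The step drawn here, read from left to right, is a transfer of two hydrogens from an amine borane to an imine. The amine borane on the reactant side carries a formal negative charge on B1 and a formal positive charge on N7, and each of these two atoms bears three hydrogens: H1 is one of those on B1, and H7 is one of those on N7. The imine has a double bond between C8 and N3; the trifluoromethyl group stands on N3, and C8 bears one hydrogen and the phenyl ring. Two new bonds form at the imine: H7-N3 at its nitrogen and H1-C8 at its carbon. Two bonds break in the amine borane: H7-N7 at its nitrogen and B1-H1 at its boron. C8-N3 drops to a single bond. One product is the boron-nitrogen molecule, drawn with the formal charges gone from B1 and N7 and with two hydrogens on each of these atoms. The other product is an amine: N3 bears the former H7, the trifluoromethyl group and C8, while C8 is a methylene carbon that holds the former H1, its own hydrogen and the phenyl ring. Everything here is at B3LYP-D3(BJ)/def2-SVP in the gas phase, the geometries and harmonic frequencies too; both reaction energies are taken between the separate, relaxed molecules of the two sides, the reactant side's energy being taken off the product side's; throughout this class two molecules become two others. In electronic energy the reaction energy is -27.8 kcal/mol, with zero-point energy -26.5 kcal/mol: this step's correction comes to +1.3 kcal/mol. Zero-point energy is what vibrations hold even at absolute zero: the correction is the product side's zero-point energy less the reactant side's. Whatever the class, over 2,071 computed steps in which two molecules become two others, the largest with 23 non-hydrogen atoms, the corrections have their median at +1.2 kcal/mol; -0.2 kcal/mol to +1.8 kcal/mol holds four in five; where no class is known, add 1.2 kcal/mol to the electronic reaction energy and keep a margin of 1.4 kcal/mol. A step run backwards has the opposite correction, though, so that estimate holds only for steps like those counted. In this class by itself 127 steps are counted: a median correction of +1.7 kcal/mol, with four in five from +1.3 kcal/mol to +2.1 kcal/mol; this step lies at the lower end of that range. To estimate the reaction energy with zero-point energy of a further step of this class, add 1.7 kcal/mol to its electronic reaction energy and allow 0.4 kcal/mol, as far as that range reaches from the median; both margins are on the correction between the two kinds of energy, neither on the level's own error. This step by the coarser rule: -26.6 kcal/mol, against -26.5 kcal/mol from the calculation, a gap of 0.1 kcal/mol, inside that rule's margin of 1.4 kcal/mol. The class's rule on this step: -27.8 kcal/mol plus 1.7 kcal/mol gives -26.1 kcal/mol, 0.4 kcal/mol from the computed -26.5 kcal/mol, inside the class's margin of 0.4 kcal/mol; of the two the rule by the count of molecules lands nearer.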